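`COC(=O)C[C:3]#[N+:8][S-:1].Fc1cccc([CH:5]=[O:6])c1`

The single difference between the two reactions is the group on C3. In `COC(=O)C[C:3]#[N+:8][S-:1]` C3 carries a (methoxycarbonyl)methyl group, and in `COC[C:3]#[N+:8][S-:1]` it carries a methoxymethyl group. The reacting end is drawn alike in both: C3 triple-bonded to N8, with S1 on N8, a formal plus charge on N8 and a formal minus charge on S1. The partner in both cases is the aldehyde `Fc1cccc([CH:5]=[O:6])c1`, with a fluorine on its ring.

Both reactions are drawn the same way, here for the (methoxycarbonyl)methyl member: `COC(=O)C[C:3]#[N+:8][S-:1].Fc1cccc([CH:5]=[O:6])c1>>COC(=O)C[C:3]1=[N:8][S:1][C@@H:5](c2cccc(F)c2)[O:6]1`. Reading the drawing, two bonds form, C3-O6 and S1-C5. The aldehyde oxygen goes to C3, and the aldehyde carbon C5 goes to the sulfur. O6-C5 drops to a single bond. C3-N8 is drawn triple on the left and double on the right. The atoms C3, N8, S1, C5 and O6 end up in one ring.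

The varied group stands directly on C3, an atom that gains a bond in this step. S1 and C5 each stand two bonds from C3 in the ring. For someone planning this reaction, the questions are plain. Does swapping the group move the barrier, and in which direction? Does the new bond at C3 respond, or the one across the ring? Where does the step end?

For both reactions, unless something else is named, barriers are counted from the separated molecules and given in electronic energy, in the gas phase, at ωB97M-V/def2-TZVP//B3LYP-D3(BJ)/def2-SVP. In the calculation, from the (methoxycarbonyl)methyl member to the methoxymethyl member the barrier in electronic energy above the separated molecules at ωB97M-V/def2-TZVP//B3LYP-D3(BJ)/def2-SVP in the gas phase goes up by 1.6 kcal/mol, from 1.9 kcal/mol to 3.5 kcal/mol.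

Now the transition states, one bond at a time. The bond to look at is C3-O6, on the atom that holds the group, and then S1-C5. How far has each come in each member, and how evenly do they form? Here, by bond order is meant the Wiberg bond order in the IAO basis, at B3LYP-D3(BJ)/def2-SVP. The two members are about the same in the mean share of their change in bond order that the two forming bonds have made, the share of its change in bond order that C3-O6 has made, the share of its change in bond order that S1-C5 has made and the synchronicity, all at the transition state. On where the saddle point stands along the path, the transition state is early in both members.

Then the end of the step. For the ring products `COC(=O)CC1=NS[C@@H](c2cccc(F)c2)O1` and `COCC1=NS[C@@H](c2cccc(F)c2)O1`, the reaction energy in electronic energy between the separate, relaxed molecules of the two sides at ωB97M-V/def2-TZVP//B3LYP-D3(BJ)/def2-SVP in the gas phase for the (methoxycarbonyl)methyl member, -40.5 kcal/mol, and that for the methoxymethyl member, -40.0 kcal/mol, are about the same.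

For these two saddle points, the barrier in electronic energy above the separated molecules at B3LYP-D3(BJ)/def2-SVP in the gas phase for the (methoxycarbonyl)methyl member, -3.0 kcal/mol, is lower than that for the methoxymethyl member, 0.5 kcal/mol.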